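Notes to self on the breakup of `[CH3:3][N:7](C=O)[CH:5]=[O:6]`. The forecaster thought first of a ring: the two hydrogens that must meet sit on carbons on either side of the nitrogen, so it pictured the hydrogen-hydrogen bond being made across a cyclic array of C3, N7, C5, H3 and H5.

What the drawn structures say, before any reasoning. The full labelled step is `O=C[N:7]([CH:5]=[O:6])[CH3:3]>>[O+:6]#[C-:5].O=C[N:7]=[CH2:3].[H][H]`. The methyl carbon C3 gives up H3, so C3-H3 breaks. The formyl carbon C5 gives up H5, so C5-H5 breaks. The amide bond N7-C5 breaks too. The one new bond is H3-H5, which forms. The pieces left over are `[C-]#[O+]`, `[CH2:3]=[N:7]C=O` and `[H][H]`. In the drawing, C3-N7 rises to a double bond and C5-O6 rises to a triple bond. The second formyl group stays on N7 throughout.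

Now the forecaster's line of thought. The forecaster reasoned that the two bonds from carbon to hydrogen would have to be stretched a long way before the new bond between the hydrogens paid anything back. It reasoned that breaking the amide bond in the same step would add to the cost. The forecaster thought the nitrogen lone pair would help somewhat by starting the new double bond to C3 as the amide bond goes, and it thought the strong bond in the departing carbon monoxide would offset part of the price. Even so, a very demanding barrier was expected. The forecaster judged that making several small molecules from one would push the transition state toward the products, with both bonds to hydrogen expected to be substantially lengthened there. For the two lengths, the forecaster pictured the formyl hydrogen moving as a hydride toward an acidic methyl hydrogen, so it guessed that C5-H5 would be the more stretched of the two.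

On to the calculation, geometry before energy. The saddle point is characterised by a single imaginary frequency of 885i cm-1, and the path runs in one stage. The formyl bond starts with a C5-H5 distance of 1.12 Å at the reactant end of the path and reaches a C5-H5 distance of 1.61 Å at the transition state. The forecast of 1.58 Å for C5-H5 is 0.03 Å shorter than the calculated value and counts as a hit. The methyl bond starts with a C3-H3 distance of 1.10 Å at the reactant end of the path, and the optimised saddle point has a C3-H3 distance of 1.59 Å at the transition state. For this bond, the forecast of 1.45 Å for C3-H3 is 0.14 Å shorter than the calculated value and counts as a hit. Worth keeping beside these for later: the saddle point also has an H3-H5 distance of 0.90 Å and an N7-C5 distance of 2.04 Å.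

Next question: how high is the climb? A convention for everything below: the level is ωB97M-V/def2-TZVP//B3LYP-D3(BJ)/def2-SVP in the gas phase and the energies are given in electronic energy, unless something else is named; a barrier is counted from the minimum at the reactant end of the path. Checked across three functionals, the barrier in electronic energy above the minimum at the reactant end of the path in the gas phase, always with the saddle point and the minima on both sides as optimised at B3LYP-D3(BJ)/def2-SVP, comes to 89.5 kcal/mol at B3LYP-D3(BJ)/def2-SVP, 91.6 kcal/mol at M06-2X/def2-TZVP and 90.2 kcal/mol at ωB97M-V/def2-TZVP. The value to remember is a 90.2 kcal/mol barrier in electronic energy above the minimum at the reactant end of the path at ωB97M-V/def2-TZVP//B3LYP-D3(BJ)/def2-SVP in the gas phase. As to the height, the blind forecast of 88.0 kcal/mol for the barrier in electronic energy above the minimum at the reactant end of the path at ωB97M-V/def2-TZVP//B3LYP-D3(BJ)/def2-SVP in the gas phase lies 2.2 kcal/mol under the calculated value. The other end of the path is fixed by a reaction energy in electronic energy between the minima at the two ends of the path at ωB97M-V/def2-TZVP//B3LYP-D3(BJ)/def2-SVP in the gas phase that comes to 54.2 kcal/mol.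

Remaining question: where along the bond changes does the saddle point sit? A definition is needed here: by bond order is meant the Wiberg bond order in the IAO basis, by charge the IAO charge, at B3LYP-D3(BJ)/def2-SVP. Bond by bond, C5-H5 stands at 67% of its change in bond order at the transition state, and C3-H3 stands at 66% of its change in bond order. For the amide bond, N7-C5 stands at 69% of its change in bond order, while H3-H5 stands at 56% of its change in bond order. On average the four forming and breaking bonds stand at 65% of their change in bond order. The blind forecast that the transition state would be late holds: this is a late transition state.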